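`Fc1ccccc1[C@H:4]1[CH:2]=[CH:7][S:8]1`

Note to self, ring opening: at the top of the path, how far has S8-C4 stretched? The step as drawn: `Fc1ccccc1[C@H:4]1[CH:2]=[CH:7][S:8]1>>Fc1ccccc1/[CH:4]=[CH:2]/[CH:7]=[S:8]`.

As drawn, from left to right, this step is a four-electron ring opening of a 2H-thiete.

Start with the drawing. The reactant is a four-membered ring holding one sulfur and three carbons. C4 bears one hydrogen and the aryl group, whose fluorine stands on the ring carbon next to that link. S8 is bonded to C4 and C7, and C2 and C7 share the ring's double bond. The product is an open chain. S8-C4 breaks, and nothing new joins up as a fresh connection between atoms. The rest is a shuffle of the drawn bonds: C2-C4 rises to a double bond, C7-C2 drops to a single bond, and S8-C7 rises to a double bond.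

Open questions: how stretched is the breaking bond at the saddle point, how do the other three bonds stand there, and which end of the breaking bond takes up electrons?

The calculation starts from S8-C4 at 1.91 Å at the reactant end of the path and arrives at S8-C4 at 2.48 Å at the transition state. A note on the bond numbers: the bond orders are of Wiberg's kind, in the IAO basis and the charges are IAO charges, at B3LYP-D3(BJ)/def2-SVP. S8-C4 stands at 51% of its change in bond order at the transition state, with a bond order of 0.53 for S8-C4. The remaining three at that point are a bond order of 1.33 for S8-C7, a bond order of 1.22 for C2-C4 and a bond order of 1.63 for C7-C2.

Now the two ends of the breaking bond. The path opens with S8 with a charge of 0.10 e at the reactant end of the path and C4 with a charge of -0.14 e. The saddle point has S8 with a charge of -0.08 e at the transition state and C4 with a charge of -0.04 e.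

Where does this structure lie between reactant and product? The saddle point is central. And how many stages does the bond change take? Along the path the bonds change in one stage.

Energies next: unless something else is named, barriers are counted from the reactant at its lowest located minimum and given in electronic energy, in the gas phase, at ωB97M-V/def2-TZVP//B3LYP-D3(BJ)/def2-SVP. How high is the climb? The calculation gives a barrier of 22.2 kcal/mol in electronic energy above the reactant at its lowest located minimum at ωB97M-V/def2-TZVP//B3LYP-D3(BJ)/def2-SVP in the gas phase. And where does the step end? The open chain comes out with a -6.9 kcal/mol reaction energy in electronic energy between the reactant and the product, each at its lowest located minimum at ωB97M-V/def2-TZVP//B3LYP-D3(BJ)/def2-SVP in the gas phase.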